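`CC(C)[C:9]#[N+:3][O-:1].C/[CH:4]=[CH:2]/Br>>CC(C)[C:9]1=[N:3][O:1][C@@H:4](C)[C@@H:2]1Br`

`CC(C)[C:9]#[N+:3][O-:1].C/[CH:4]=[CH:2]/C=O>>CC(C)[C:9]1=[N:3][O:1][C@@H:4](C)[C@@H:2]1C=O`

The two reactions drawn here belong to one class: read from left to right, each is a 1,3-dipolar cycloaddition of a nitrile oxide to an alkene.

The same nitrile oxide enters the bromo member and the formyl member: an isopropyl group stands on C9, C9 is joined to N3 by a triple bond, and N3 is joined to O1, with a formal positive charge on N3 and a formal negative charge on O1. The alkene partners share one frame: C2-C4 is a double bond, drawn trans, and C4 carries a methyl group and a hydrogen, while C2 carries a hydrogen. Two bonds form in both reactions, C9-C2 and O1-C4, and no bond breaks as drawn. C2-C4 drops to a single bond, and C9-N3 is drawn as a triple bond on the left and a double bond on the right. The one group that is changed stands on C2: a bromine atom in the bromo member, and a formyl group, attached through its carbon, in the formyl member. C2 gains a new bond, which places the changed group directly on a reacting atom. Each product is an isoxazoline, a ring of five atoms running C9, N3, O1, C4, C2, with the isopropyl group on C9, the methyl group on C4 and the changed group on C2.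

Either member's barrier starts from the separated molecules; which barrier is the lower is said only for gaps over 1.0 kcal/mol; one set of geometries, from B3LYP-D3(BJ)/def2-SVP, serves both levels; the barriers are told in electronic energy, in the gas phase. For the bromo member the barrier at B3LYP/def2-SVP is 16.9 kcal/mol, for the formyl member it is 12.6 kcal/mol; the gap is 4.3 kcal/mol, and the lower barrier is the formyl member's. The bromo member's barrier stands at 8.7 kcal/mol and the formyl member's at 4.6 kcal/mol at B3LYP-D3(BJ)/def2-SVP; the formyl member's is the lower by 4.1 kcal/mol. From B3LYP/def2-SVP to B3LYP-D3(BJ)/def2-SVP the bromo member's barrier moves by -8.2 kcal/mol and the formyl member's by -8.0 kcal/mol; the formyl member's barrier less the bromo member's makes a gap of -4.3 kcal/mol before the change and of -4.1 kcal/mol after, a move of 0.2 kcal/mol. Over 781 counted pairs, made of 884 reactions of this class, barriers move by 7.6 kcal/mol in the median, gaps by 0.5 kcal/mol, each taken without its sign; in eight of ten pairs the gap moves by 1.2 kcal/mol at most; among the 420 pairs with a called gap at B3LYP/def2-SVP the order is the same at B3LYP-D3(BJ)/def2-SVP for 353, the other way round for 8 and too close to call for 59; the count holds this pair too. For a further pair of this class, the estimate of the gap at B3LYP-D3(BJ)/def2-SVP is the gap at B3LYP/def2-SVP, to within 1.2 kcal/mol in eight cases of ten; the barriers themselves move at least twice as far: 7.6 kcal/mol in the median against 0.5 kcal/mol; these numbers are on the change of level alone, not on how true either level is. The gap of this pair moves by 0.2 kcal/mol, which lies within the 1.2 kcal/mol of eight in ten; and the order stands: the lower barrier is the formyl member's at B3LYP/def2-SVP and at B3LYP-D3(BJ)/def2-SVP.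

How often such an estimate holds was counted on some computed cases of the class; for further cases it may hold less often.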